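Question: when the nitrile oxide `C[C:5]#[N+:1][O-:6]` adds to the alkene `C[C:7](F)=[CH2:3]`, which of the two possible orientations has which barrier, and what sets their transition states apart?

Start with what is drawn. In the dipole, C5 carries a methyl group and is triply bonded to N1, which bears the formal positive charge. O6 sits at the other end, carries the formal negative charge and has no substituent. In the alkene, C7 carries both a methyl group and a fluorine atom, while C3 is a plain methylene end. The two molecules can meet in two ways, and in each the reacting atoms form a ring of five atoms at the transition state.

On the substituted carbon at oxygen path, C5-C3 forms and O6-C7 forms, giving `C[C:5]1=[N:1][O:6][C@@:7](C)(F)[CH2:3]1`. On the substituted carbon at carbon path, C5-C7 forms and O6-C3 forms, giving `C[C:5]1=[N:1][O:6][CH2:3][C@@:7]1(C)F`. In both products the fluorine and the methyl group remain on C7. The difference lies in the ring neighbour of C7, which is O6 in one product and C5 in the other.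

From the structures alone a forecaster made its case on two grounds. The forecaster reasoned that C5 with its methyl group is the space-demanding end of the dipole, whereas it thought that the bare O6 asks for little room. Joining C5 to C7 would press that methyl group against the methyl group and fluorine of C7, and the forecaster expected this contact to add to the barrier. The forecaster argued that fluorine and methyl push electron density toward C3, so that C3 should be the natural partner of C5. Positive character building at C7 was thought to be steadied by the incoming O6 and by the fluorine. The forecaster expected that the substituted carbon at oxygen path would have the smaller barrier, by a gap it guessed as well.

A word on conventions comes before any energy: unless something else is named, an energy here is an electronic energy at ωB97M-V/def2-TZVP on geometries from B3LYP-D3(BJ)/def2-SVP in the gas phase, and a barrier is counted from the separated molecules. On the ordering of the two barriers: the blind forecast that the substituted carbon at oxygen path would have the lower barrier holds: the barrier in electronic energy above the separated molecules at ωB97M-V/def2-TZVP//B3LYP-D3(BJ)/def2-SVP in the gas phase on the substituted carbon at oxygen path, 15.1 kcal/mol, is lower than that on the substituted carbon at carbon path, 19.7 kcal/mol. The blind forecast of 3.0 kcal/mol for the gap by which the substituted carbon at oxygen path would lie below the other, both barriers taken in electronic energy above the separated molecules at ωB97M-V/def2-TZVP//B3LYP-D3(BJ)/def2-SVP in the gas phase, came out 1.6 kcal/mol too small, which counts as a hit.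

Now follow each path to its saddle point. The optimised structure has 2.21 Å for C5-C3 and 2.39 Å for O6-C7 at the transition state of the substituted carbon at oxygen path. The rival orientation shows 2.16 Å for C5-C7 and 2.27 Å for O6-C3 at the transition state of the substituted carbon at carbon path. To judge how far these contacts have come one needs bond orders, and the bond orders are of Wiberg's kind, in the IAO basis, at B3LYP-D3(BJ)/def2-SVP. By that yardstick, the mean share of their change in bond order that the two forming bonds have made at the transition state of the substituted carbon at carbon path, 30%, is larger than that at the transition state of the substituted carbon at oxygen path, 24%. As for the position along the coordinate, the transition state is early in both paths. How evenly the changing bonds move is the next question, and here the synchronicity at the transition state of the substituted carbon at oxygen path, 0.78, is smaller than that at the transition state of the substituted carbon at carbon path, 0.91.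

The products differ too: the reaction energy in electronic energy between the separate, relaxed molecules of the two sides at ωB97M-V/def2-TZVP//B3LYP-D3(BJ)/def2-SVP in the gas phase on the substituted carbon at carbon path, -46.0 kcal/mol, is higher than that on the substituted carbon at oxygen path, -57.0 kcal/mol. The barriers can also be taken at the level of the geometries themselves, where the barrier in electronic energy above the separated molecules at B3LYP-D3(BJ)/def2-SVP in the gas phase on the substituted carbon at carbon path, 15.2 kcal/mol, is higher than that on the substituted carbon at oxygen path, 10.8 kcal/mol.

That leaves the answer to the question as posed. In the calculation, the barrier in electronic energy above the separated molecules at ωB97M-V/def2-TZVP//B3LYP-D3(BJ)/def2-SVP in the gas phase of the substituted carbon at oxygen path lies 4.6 kcal/mol below that of the substituted carbon at carbon path, and the substituted carbon at oxygen path is favoured over the substituted carbon at carbon path, of the paths computed.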